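Question: how high is the barrier of the step `COC(=O)c1cn[c:4]([N:1]=[N+:9]=[N-:6])[n:5]c1>>COC(=O)c1cn[c:4]2[n:1][n:9][n:6][n:5]2c1`, and how does that number depend on where the count starts and on the level of theory?

Answer: the reacting atoms can be read off the drawing. C4 is a carbon of a six-membered ring that holds two nitrogen atoms, and it stands between them. One of these ring nitrogens is N5. C4 also carries the azide group through N1, and the chain runs on through N9 to N6 at its free end. The ester group sits on the ring carbon opposite C4. N5 carries no substituent. The azide chain and N5 are both attached to C4, so the free end of the chain can close onto the ring nitrogen next to it. N5-N6 forms and closes a new ring through C4, N1, N9, N6 and N5. C4-N1 gains double-bond character, and no bond breaks in the drawing.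

The step drawn here, read from left to right, is an azide-tetrazole ring closure.

The forecaster reasoned that the lone pair on N5 would be used to bind N6. It reasoned that the donor power of N5 would govern the barrier. The second ring nitrogen and the ester group should pull density away from N5 and so raise the barrier. The azide should also pay a price for bending. For the energy of the whole step, the forecaster expected the new ring and the new bond to outweigh what the azide gives up. It thought the ester group and the second ring nitrogen would erode that gain. The product should still lie downhill of the azide.

The energies need a convention: unless something else is named, an energy here is an electronic energy at ωB97M-V/def2-TZVP on geometries from B3LYP-D3(BJ)/def2-SVP in the gas phase, and a barrier is counted from the reactant at its lowest located minimum.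

The step has a barrier in electronic energy above the reactant at its lowest located minimum at ωB97M-V/def2-TZVP//B3LYP-D3(BJ)/def2-SVP in the gas phase that comes to 24.1 kcal/mol. The blind forecast of 22.0 kcal/mol for the barrier in electronic energy above the reactant at its lowest located minimum at ωB97M-V/def2-TZVP//B3LYP-D3(BJ)/def2-SVP in the gas phase was 2.1 kcal/mol too low.

A second starting point gives a barrier in electronic energy above the minimum at the reactant end of the path at ωB97M-V/def2-TZVP//B3LYP-D3(BJ)/def2-SVP in the gas phase that comes to 24.1 kcal/mol.

The level of theory is the next thing to vary. With the saddle point and the minima on both sides kept as optimised at B3LYP-D3(BJ)/def2-SVP, the barrier in electronic energy above the reactant at its lowest located minimum in the gas phase comes to 24.8 kcal/mol at B3LYP-D3(BJ)/def2-SVP, 25.3 kcal/mol at M06-2X/6-31G(d), 25.0 kcal/mol at PBE0-D3(BJ)/def2-SVP, 25.2 kcal/mol at ωB97X-D/6-311+G(d,p) and 24.1 kcal/mol at ωB97M-V/def2-TZVP.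

Set against the geometry's own level, going from B3LYP-D3(BJ)/def2-SVP to M06-2X/6-31G(d)//B3LYP-D3(BJ)/def2-SVP, in electronic energy in the gas phase, moves the barrier, counted from the reactant at its lowest located minimum, by 0.5 kcal/mol, which counts as about the same. In the next comparison, going from B3LYP-D3(BJ)/def2-SVP to PBE0-D3(BJ)/def2-SVP//B3LYP-D3(BJ)/def2-SVP, in electronic energy in the gas phase, moves the barrier, counted from the reactant at its lowest located minimum, by 0.2 kcal/mol, which counts as about the same. Finally, going from B3LYP-D3(BJ)/def2-SVP to ωB97X-D/6-311+G(d,p)//B3LYP-D3(BJ)/def2-SVP, in electronic energy in the gas phase, moves the barrier, counted from the reactant at its lowest located minimum, by 0.4 kcal/mol, which counts as about the same.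

That leaves where the step leads. The path ends with a reaction energy of 1.8 kcal/mol in electronic energy between the minima at the two ends of the path at ωB97M-V/def2-TZVP//B3LYP-D3(BJ)/def2-SVP in the gas phase. The calculation also has a reaction energy of 1.8 kcal/mol in electronic energy between the separate, relaxed molecules of the two sides at ωB97M-V/def2-TZVP//B3LYP-D3(BJ)/def2-SVP in the gas phase. The path also shows a reaction energy of 6.9 kcal/mol in electronic energy between the minima at the two ends of the path at B3LYP-D3(BJ)/def2-SVP in the gas phase. The blind forecast of -3.0 kcal/mol for the reaction energy in electronic energy between the separate, relaxed molecules of the two sides at ωB97M-V/def2-TZVP//B3LYP-D3(BJ)/def2-SVP in the gas phase was 4.8 kcal/mol too low.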